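You asked: when the ester carbon moves around this five-membered ring, which neighbour of its old carbon does it go to, the one beside the furyl-bearing carbon or the remote one?

Start with the drawing, `CO[C:3](=O)[C@:4]1(C)[CH:8]=[CH:5][C:9](c2ccco2)=[CH:6]1`. C4 is the quaternary ring carbon, and it carries a methyl group and the ester carbon C3. Its two ring neighbours are C8 and C6, and each of them bears one hydrogen. C8 is double-bonded to C5, and C6 is double-bonded to C9. C9 carries the furyl group, is bonded directly to C6, and reaches C8 only through C5.

The ester carbon can move in two directions, and C3-C4 breaks in both. The shift to the remote carbon is drawn as `CO[C:3](=O)[C@:4]1(C)[CH:8]=[CH:5][C:9](c2ccco2)=[CH:6]1>>CO[C:3](=O)[C@H:8]1[C:4](C)=[CH:6][C:9](c2ccco2)=[CH:5]1`. Here C3-C8 forms, C4-C6 and C5-C9 rise to double bonds, and C8-C5 and C9-C6 drop to single bonds. The shift towards the group is drawn as `CO[C:3](=O)[C@:4]1(C)[CH:8]=[CH:5][C:9](c2ccco2)=[CH:6]1>>CO[C:3](=O)[C@@H:6]1[C:4](C)=[CH:8][CH:5]=[C:9]1c1ccco1`. Here C3-C6 forms, C4-C8 and C9-C5 rise to double bonds, and C6-C9 and C5-C8 drop to single bonds. C4 keeps its methyl group in both products.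

Now, what might one foresee from these drawings alone? The forecaster pictured a bridged transition state with C3 over the ring and an allyl-like piece on the other three ring carbons. On the remote path that piece would be C6, C9 and C5, and the furyl group would stand on its central atom. The forecaster thought that the frontier orbital would have little weight there. On the path towards the group the piece would be C8, C5 and C9, and the furyl group would stand on a terminal atom with a large coefficient. The forecaster reasoned that the migrating ester carbon would be electron-poor, so a donor aryl group at a terminal position should lower the barrier. The forecaster argued that the product side would point the same way, with the furyl group better conjugated at a terminal position of the diene. The forecaster expected that the shift towards the group would have the lower barrier by a modest margin.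

The level is ωB97M-V/def2-TZVP//B3LYP-D3(BJ)/def2-SVP in the gas phase and the energies are given in electronic energy, unless something else is named; a barrier is counted from the reactant at its lowest located minimum. The blind forecast that the shift towards the group path would have the lower barrier holds: the barrier in electronic energy above the reactant at its lowest located minimum at ωB97M-V/def2-TZVP//B3LYP-D3(BJ)/def2-SVP in the gas phase on the shift towards the group path, 30.3 kcal/mol, is lower than that on the shift to the remote carbon path, 31.7 kcal/mol. On the size of the gap, the blind forecast of 1.5 kcal/mol for the gap by which the shift towards the group path would lie below the other, both barriers taken in electronic energy above the reactant at its lowest located minimum at ωB97M-V/def2-TZVP//B3LYP-D3(BJ)/def2-SVP in the gas phase, came out 0.1 kcal/mol too large, which counts as a hit. Set out directly, the barrier in electronic energy above the reactant at its lowest located minimum at ωB97M-V/def2-TZVP//B3LYP-D3(BJ)/def2-SVP in the gas phase of the shift to the remote carbon path lies 1.4 kcal/mol above that of the shift towards the group path. The shift towards the group path is favoured over the shift to the remote carbon path, of the paths computed.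

Now look at the two transition states, starting with the bond that each path makes. The bond orders are of Wiberg's kind, in the IAO basis and the charges are IAO charges, at B3LYP-D3(BJ)/def2-SVP. C3-C8 has covered 44% of the way to its product bond order at the transition state of the shift to the remote carbon path, and C3-C6 has covered 47% of the way to its product bond order at the transition state of the shift towards the group path. Both bonds at C3 can be read at one saddle point: at the transition state of the shift towards the group path, C3-C4 and C3-C6 are about equally far along. As for where the saddle point stands along each path, the transition state is central in both paths.

Next come the receiving carbons, each seen at its own saddle point. The calculation has a charge of -0.15 e on C8 at the transition state of the shift to the remote carbon path and a charge of -0.15 e on C6 at the transition state of the shift towards the group path. Turning to the atoms that the two paths share, the two paths are about the same in the share of its change in bond order that C3-C4 has made, the charge on C3 and the charge on C4, all at the transition state.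

The two product sides can be set beside each other as well. Between the two rearranged rings, the reaction energy in electronic energy between the separate, relaxed molecules of the two sides at ωB97M-V/def2-TZVP//B3LYP-D3(BJ)/def2-SVP in the gas phase on the shift towards the group path, -4.4 kcal/mol, is lower than that on the shift to the remote carbon path, -3.3 kcal/mol. One further pair of barriers stands beside those given above: the barrier in electronic energy above the reactant at its lowest located minimum at B3LYP-D3(BJ)/def2-SVP in the gas phase on the shift to the remote carbon path, 29.0 kcal/mol, is higher than that on the shift towards the group path, 27.3 kcal/mol.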